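`Brc1ccc(-[c:10]2[n:8][n:6][cH:3][n:9][n:4]2)cc1.C[C:7]#[CH:2]`

The bonds to be made are C10-C2 and C3-C7, and no bond has to be broken outright; the step as drawn is `Brc1ccc(-[c:10]2[n:8][n:6][cH:3][n:9][n:4]2)cc1.C[C:7]#[CH:2]>>C[C:7]1=[CH:2][C@:10]2(c3ccc(Br)cc3)[N:8]=[N:6][C@H:3]1[N:9]=[N:4]2`. As drawn, from left to right, this step is a Diels-Alder reaction of an azine with an alkyne.

The six-membered ring of the azine runs C10, N8, N6, C3, N9, N4 and back to C10. C10 carries the bromophenyl group and C3 carries a hydrogen, and the two atoms stand opposite each other in that ring. In the alkyne, C7 carries the methyl group and C2 carries a hydrogen. As drawn, C2 bonds to C10 and C7 bonds to C3, so C10 and C3 become bridgeheads. In the product, three two-atom bridges link them: C2-C7, N8-N6 and N4-N9. Any two of these bridges, with C10 and C3, make up a six-membered ring. All three bridges are drawn double there, and C2-C7 is drawn triple in the alkyne. C10-N8, C10-N4, N6-C3 and N9-C3 are drawn single in the product. Each of C10 and C3 has four neighbours there, and the bromophenyl group, the methyl group and both hydrogens stay on the atoms that carried them.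

This discussion keeps to what one path shows. The drawing fixes both ends of the step; the course between them, the place and height of the transition state and the state of the forming bonds there are for the calculation to show. What follows is electronic energy at B3LYP-D3(BJ)/def2-SVP in the gas phase, with each barrier counted from the complex of the two partners, wherever nothing else is named. Bond orders are Wiberg bond orders in the IAO basis.

Attention goes to C10-C2 and C3-C7: once 25% of the stretch of the path in which the bonds change lies behind, the electronic energy at B3LYP-D3(BJ)/def2-SVP in the gas phase has come to 17.5 kcal/mol above the complex of the two partners; C10-C2 measures 2.36 Å (bond order 0.15), C3-C7 measures 2.35 Å (0.15).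

Where does the transition state lie? The transition state comes at 44% of the stretch of the path in which the bonds change.

How high does the path stand at that point? The calculation arrives at a barrier that comes to 21.4 kcal/mol above the complex of the two partners, in electronic energy at B3LYP-D3(BJ)/def2-SVP in the gas phase. Beside it stands a barrier that comes to 22.6 kcal/mol above the complex of the two partners, in electronic energy at ωB97M-V/def2-TZVP//B3LYP-D3(BJ)/def2-SVP in the gas phase.

How far have the two forming bonds changed at the transition state? At the transition state the two forming bonds stand, on average, at 33% of their change in bond order; under 40% counts as early and over 60% as late, so it is early; the per cent of the stretch measures something else, the place on the way.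

Attention returns to C10-C2 and C3-C7 on the other side of the transition state: once 98% of the stretch of the path in which the bonds change lies behind, the electronic energy at B3LYP-D3(BJ)/def2-SVP in the gas phase has come to 21.3 kcal/mol below the complex of the two partners; C10-C2 measures 1.60 Å (bond order 0.95), C3-C7 measures 1.55 Å (0.96).

At 98% of that stretch the path is not yet at its end: the energy there lies 6.4 kcal/mol above the minimum at the product end of the path. The step as a whole carries a reaction energy that comes to -27.7 kcal/mol between the minima at the two ends of the path, in electronic energy at B3LYP-D3(BJ)/def2-SVP in the gas phase.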